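Student: How close can one get to this ring closure by looking at the drawings alone, and how high is its barrier?

Let us begin with what the forecaster could see. It had the two structures, the list of bonds that change, the method and the medium. It saw no number from the calculation. The reactant is `C[c:9]1[cH:7][nH][c:4](N)[cH:3]1`, a five-membered ring with a ring nitrogen, an amino group on C4 and a methyl group on C9. The product is `CC1=C[C@]2(N)N[C@H]12`. With labels the step reads `C[c:9]1[cH:3][c:4](N)[nH][cH:7]1>>C[C:9]1=[CH:3][C@:4]2(N)N[C@H:7]12`. C4 and C7 are the two carbons next to the ring nitrogen, and C7-C4 forms across it. That new bond makes a three-membered ring with the nitrogen and a four-membered ring with C9 and C3. No bond breaks as drawn. C9-C3 rises to a double bond in the product drawing.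

Now the reasoning. The forecaster reasoned that the closure would be paid for on two counts. It expected the special stability of the five-membered ring to be lost, and it expected the fused bicycle to be costly to build. The forecaster thought that the amino and methyl groups would soften this only slightly. From this it expected a very high barrier. The forecaster reasoned that the product should lie high above the reactant, so that the transition state should be late. It also reasoned that C4 and C7 would already be drawn together at the saddle point, and it guessed the length of the forming bond accordingly.

Then the calculation. On the course of the path, the path has a single stage. The geometry of the saddle point shows C7-C4 measuring 1.94 Å at the transition state, and the finished bond has C7-C4 measuring 1.51 Å at the product end of the path. A word on terms: by bond order is meant the Wiberg bond order in the IAO basis, by charge the IAO charge, at B3LYP-D3(BJ)/def2-SVP. The calculation gives a bond order of 0.37 for C7-C4 at the transition state, and C7-C4 stands at 32% of its change in bond order. Around the four-membered ring it gives a bond order of 1.61 for C9-C3, a bond order of 1.14 for C9-C7 and a bond order of 0.97 for C4-C3. The two carbons that join also differ in charge. The calculation gives a charge of -0.13 e on C7 at the reactant end of the path and a charge of 0.16 e on C4. At the saddle point it gives a charge of -0.31 e on C7 at the transition state and a charge of 0.35 e on C4.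

For the energies a convention is needed: the level is ωB97M-V/def2-TZVP//B3LYP-D3(BJ)/def2-SVP in the gas phase and the energies are given in electronic energy, unless something else is named; a barrier is counted from the minimum at the reactant end of the path. The calculation gives an 86.7 kcal/mol barrier in electronic energy above the minimum at the reactant end of the path at ωB97M-V/def2-TZVP//B3LYP-D3(BJ)/def2-SVP in the gas phase. For the whole step it gives a reaction energy of 67.7 kcal/mol in electronic energy between the minima at the two ends of the path at ωB97M-V/def2-TZVP//B3LYP-D3(BJ)/def2-SVP in the gas phase.

Now the guesses, one at a time. On the forming bond, the blind forecast of 1.90 Å for C7-C4 at the transition state came out 0.04 Å too short, which counts as a hit. On the place of the saddle point along the path, the blind forecast that the transition state would be late does not hold: the saddle point is early. On the height of the climb, the blind forecast of 66.0 kcal/mol for the barrier in electronic energy above the minimum at the reactant end of the path at ωB97M-V/def2-TZVP//B3LYP-D3(BJ)/def2-SVP in the gas phase came out 20.7 kcal/mol too low.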